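`C[Se@@:5](=[O:2])[C:1](C)(CC1CC1)[CH3:6]`

I start with what is drawn. Se5 carries a methyl group and the oxygen O2, and it is bonded to C1. C1 bears Se5, a methyl group, a cyclopropylmethyl group and the methyl carbon C6. H6 is one of the hydrogens of C6.

The whole step, written out, is `C[Se@@:5](=[O:2])[C:1](C)(CC1CC1)[CH3:6]>>C[Se:5][OH:2].C[C:1](CC1CC1)=[CH2:6]`. As drawn, from left to right, this step is a selenoxide syn elimination.

I read the changes off the drawing. H6-O2 forms. H6-C6 breaks. C1-Se5 breaks. C6-C1 rises to a double bond, and Se5-O2 drops to a single bond. Se5 leaves with O2 and H6, and C1 and C6 end up in the alkene that keeps the cyclopropylmethyl group.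

Now the forecast made from these structures alone. The forecaster reasoned that the polarized selenium-oxygen bond made the oxygen a strong internal base. It thought the carbon-selenium bond weak. Both features should keep the barrier down. The forecaster expected the primary hydrogen on C6 to nudge the barrier up. It expected the substituted centre C1 to nudge it down. For the overall change, the forecaster reasoned that a weak carbon-selenium bond was traded for a carbon-carbon pi bond and a strong O2-H6 bond. The step should then run clearly downhill.

I need a height. Energies are given in electronic energy at ωB97M-V/def2-TZVP//B3LYP-D3(BJ)/def2-SVP in the gas phase and a barrier is counted from the reactant at its lowest located minimum, unless something else is named. The climb comes out as a 26.6 kcal/mol barrier above the reactant at its lowest located minimum, in electronic energy at ωB97M-V/def2-TZVP//B3LYP-D3(BJ)/def2-SVP in the gas phase. As for that height, the blind forecast of 22.0 kcal/mol for the barrier in electronic energy above the reactant at its lowest located minimum at ωB97M-V/def2-TZVP//B3LYP-D3(BJ)/def2-SVP in the gas phase proved 4.6 kcal/mol too low.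

Now I change the kind of energy, one term at a time. Zero-point energy enters, and I stand at a 23.2 kcal/mol barrier above the reactant at its lowest located minimum, in electronic energy with zero-point energy at ωB97M-V/def2-TZVP//B3LYP-D3(BJ)/def2-SVP in the gas phase. Enthalpy brings a 23.1 kcal/mol barrier above the reactant at its lowest located minimum, in enthalpy at ωB97M-V/def2-TZVP//B3LYP-D3(BJ)/def2-SVP in the gas phase. Harmonic free energy gives a 22.5 kcal/mol barrier above the reactant at its lowest located minimum, in free energy (harmonic, 1 atm) at ωB97M-V/def2-TZVP//B3LYP-D3(BJ)/def2-SVP in the gas phase.

The treatment of low modes after Grimme gives each vibration an entropy between that of a harmonic oscillator and that of a free rotor, the softer the vibration the closer to the rotor, while zero-point energy and enthalpy stay harmonic. With that treatment I arrive at a 22.9 kcal/mol barrier above the reactant at its lowest located minimum, in free energy (low modes after Grimme, 1 atm) at ωB97M-V/def2-TZVP//B3LYP-D3(BJ)/def2-SVP in the gas phase. The other standard state gives a 22.5 kcal/mol barrier above the reactant at its lowest located minimum, in free energy (harmonic, 1 M) at ωB97M-V/def2-TZVP//B3LYP-D3(BJ)/def2-SVP in the gas phase. For the Grimme case it gives a 22.9 kcal/mol barrier above the reactant at its lowest located minimum, in free energy (low modes after Grimme, 1 M) at ωB97M-V/def2-TZVP//B3LYP-D3(BJ)/def2-SVP in the gas phase.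

Which zero am I counting from? So far it is the reactant at its lowest located minimum. The path has a starting point of its own, the minimum at its reactant end. From there I get a 25.0 kcal/mol barrier above the minimum at the reactant end of the path, in electronic energy at ωB97M-V/def2-TZVP//B3LYP-D3(BJ)/def2-SVP in the gas phase.

Where does the step lead? The path closes with a reaction energy that comes to -4.5 kcal/mol between the minima at the two ends of the path, in electronic energy at ωB97M-V/def2-TZVP//B3LYP-D3(BJ)/def2-SVP in the gas phase. Its companion is a reaction energy that comes to -6.5 kcal/mol between the minima at the two ends of the path, in electronic energy at B3LYP-D3(BJ)/def2-SVP in the gas phase. The separated molecules give a reaction energy that comes to 3.7 kcal/mol between the separate, relaxed molecules of the two sides, in electronic energy at ωB97M-V/def2-TZVP//B3LYP-D3(BJ)/def2-SVP in the gas phase. The blind forecast of -13.0 kcal/mol for the reaction energy in electronic energy between the separate, relaxed molecules of the two sides at ωB97M-V/def2-TZVP//B3LYP-D3(BJ)/def2-SVP in the gas phase proved 16.7 kcal/mol too low.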